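`c1cc([C@@H:4]([O:7][CH:6]=[CH2:3])[CH:1]=[CH2:2])ccn1>>c1cc(/[CH:4]=[CH:1]\[CH2:2][CH2:3][CH:6]=[O:7])ccn1`

`C1CC([C@H:4]([O:7][CH:6]=[CH2:3])[CH:1]=[CH2:2])C1>>C1CC(/[CH:4]=[CH:1]\[CH2:2][CH2:3][CH:6]=[O:7])C1`

Taken from left to right as drawn, the one reaction is a Claisen-type [3,3]-sigmatropic rearrangement of an allyl vinyl or allyl aryl ether, sulfide or amine and so is the other.

One group is swapped and nothing else: the 4-pyridyl member has a 4-pyridyl ring where the cyclobutyl member has a cyclobutyl ring. On the left-hand side of each reaction stands an ether. Its oxygen, O7, links two carbons: C6, which carries a vinyl group's double bond to C3, and C4, which bears a second vinyl group, C1 and C2, as well as the swapped ring. On the right-hand side stands an open-chain aldehyde, with C6 as its carbonyl carbon and an alkene at the other end of the chain. For both members, the bookkeeping is the same. C3-C2 forms, a new carbon-carbon bond, and O7-C4 breaks. C6-O7 rises to a double bond, and C4-C1 rises to a double bond. C3-C6 drops to a single bond, and C1-C2 drops to a single bond. The swapped ring is bonded through one of its own carbons to C4 on both sides. It therefore sits directly on an atom whose bonds change: on the left, on the carbon of the O7-C4 bond; on the right, on a carbon of the new alkene. The other ring atoms, the nitrogen of the 4-pyridyl group among them, lie further off.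

Only the level changes; the reaction energies stay electronic and in the gas phase; both reaction energies are defined alike: the difference between the reactant and the product, each at its lowest located minimum, with the left-hand side subtracted; lower means more negative or less positive, and a lower member is named only where the two differ by more than 1.0 kcal/mol; the four numbers rest on the structures optimised at B3LYP-D3(BJ)/def2-SVP.

At M06-2X/def2-TZVP, -16.3 kcal/mol is computed as the reaction energy of the 4-pyridyl member, -13.7 kcal/mol as that of the cyclobutyl member; the 4-pyridyl member's reaction energy is the lower of the two, by 2.6 kcal/mol.

The reaction energies at ωB97M-V/def2-TZVP are -18.0 kcal/mol (the 4-pyridyl member) and -15.8 kcal/mol (the cyclobutyl member); the 4-pyridyl member's reaction energy is the lower of the two, by 2.2 kcal/mol.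

Subtracting the 4-pyridyl member's reaction energy from the cyclobutyl member's gives the energy of a formal exchange: the cyclobutyl member's reaction forwards, the 4-pyridyl member's backwards.

Putting ωB97M-V/def2-TZVP in place of M06-2X/def2-TZVP shifts the 4-pyridyl member's reaction energy by -1.7 kcal/mol and the cyclobutyl member's by -2.1 kcal/mol; that takes the difference from +2.6 kcal/mol to +2.2 kcal/mol: a change of 0.4 kcal/mol.

In this class, where 1,459 pairs of 1,490 reactions are counted, signs aside, the median is 2.6 kcal/mol for a reaction energy's shift and 0.3 kcal/mol for a difference's change, and 0.5 kcal/mol bounds the change in eight pairs out of ten; ranking is possible at M06-2X/def2-TZVP for 1,037 pairs: at ωB97M-V/def2-TZVP the ranking comes out the same in 982, opposite in none, too close to call in 55; this pair is part of that count.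

In the case of one more pair from this class, the difference at M06-2X/def2-TZVP serves as the estimate at ωB97M-V/def2-TZVP, to within 0.5 kcal/mol eight times out of ten; the lower member stays the lower in 982 of 1,037 pairs that can be ranked; the 0.3 kcal/mol of a difference compares with 2.6 kcal/mol for a reaction energy on its own: at least double; the counts compare one setting with the other and give no verdict on either level.

Held against that rule, this pair's difference changes by 0.4 kcal/mol, within the rule's 0.5 kcal/mol; and the 4-pyridyl member keeps the lower reaction energy from M06-2X/def2-TZVP to ωB97M-V/def2-TZVP.

How often such an estimate holds was counted on some computed cases of the class; for further cases it may hold less often.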